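The question is how high the barrier of this step stands, how long its two changing bonds are at the transition state, and where along the path that transition state lies.

The forecaster could see the structures, the bonds that change, the level and the medium; it could see no number from the calculation. The step as drawn is `COc1ccccc1[C:7]([S:4][CH2:3][CH:6]=[CH2:2])=[CH2:8]>>COc1ccccc1[C:7](=[S:4])[CH2:8][CH2:2][CH:6]=[CH2:3]`. As drawn, from left to right, this step is a Claisen-type [3,3]-sigmatropic rearrangement of an allyl vinyl or allyl aryl ether, sulfide or amine.

In the reactant, S4 is bonded to C7 and to C3, the start of the allyl chain that runs on through C6 to C2. C7 also carries the methylene end C8 and an aryl ring with a methoxy group in the ortho position. C8-C2 forms and S4-C3 breaks. C7-S4 rises to a double bond and C8-C7 drops to a single bond. C3-C6 rises to a double bond and C6-C2 drops to a single bond.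

The forecaster reasoned that the bonds of sulfur to carbon were long and weak, so the breaking bond should stretch easily. It thought the thioketone product would gain less from its double bond than a ketone would. The forecaster judged that the aryl group on C7 would change the barrier little. From these features the forecaster inferred a figure for the barrier. The forecaster concluded that the transition state should be central. For C8-C2 the forecaster expected a distance typical of a developing carbon-carbon bond in a pericyclic array. The forecaster expected S4-C3 to stretch past that distance, because the native carbon-sulfur bond was already long and because sulfur should carry much of the negative charge.

The calculation takes up these questions one at a time. Unless the sentence names something else, read every energy as electronic energy at ωB97M-V/def2-TZVP on geometries from B3LYP-D3(BJ)/def2-SVP in the gas phase and every barrier as measured from the reactant at its lowest located minimum.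

The height of the step comes first. One set of structures, the saddle point and the minima on both sides as optimised at B3LYP-D3(BJ)/def2-SVP, gives a barrier in electronic energy above the reactant at its lowest located minimum in the gas phase of 19.1 kcal/mol at B3LYP-D3(BJ)/def2-SVP, 21.9 kcal/mol at M06-2X/6-31G(d), 19.6 kcal/mol at PBE0-D3(BJ)/def2-SVP, 25.7 kcal/mol at ωB97X-D/6-311+G(d,p) and 26.5 kcal/mol at ωB97M-V/def2-TZVP. The blind forecast of 27.0 kcal/mol for the barrier in electronic energy above the reactant at its lowest located minimum at ωB97M-V/def2-TZVP//B3LYP-D3(BJ)/def2-SVP in the gas phase was 0.5 kcal/mol too high, which counts as a hit.

For the whole step the calculation reports a -3.7 kcal/mol reaction energy in electronic energy between the reactant and the product, each at its lowest located minimum at ωB97M-V/def2-TZVP//B3LYP-D3(BJ)/def2-SVP in the gas phase. Continuum media are the next question. Going from the gas phase to the SMD (solvation model based on density) continuum model of acetonitrile at B3LYP-D3(BJ)/def2-SVP, in electronic energy, moves the barrier, counted from the reactant at its lowest located minimum, by 0.5 kcal/mol: the two values count as about the same. Going from the gas phase to the SMD (solvation model based on density) continuum model of toluene at B3LYP-D3(BJ)/def2-SVP, in electronic energy, moves the barrier, counted from the reactant at its lowest located minimum, by 0.7 kcal/mol: the two values count as about the same.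

Now the geometry of the saddle point. The reacting atoms form a ring of six atoms, and they lie roughly as in the chair form of cyclohexane, not as in its boat form. This structure carries a single imaginary frequency of 417i cm-1. Of the stretching of the two forming and breaking bonds in the imaginary mode, C8-C2 makes up 68%, and of the stretching of the two forming and breaking bonds in the imaginary mode, S4-C3 makes up 32%.

For the forming bond, the optimised structures have C8-C2 measuring 2.11 Å at the transition state, beside C8-C2 measuring 1.54 Å at the product end of the path. The blind forecast of 2.25 Å for C8-C2 at the transition state was 0.14 Å too long, which counts as a hit.

For the breaking bond, they have S4-C3 measuring 1.85 Å at the reactant end of the path, beside S4-C3 measuring 2.30 Å at the transition state. The forecast of 2.45 Å for S4-C3 was 0.15 Å too long, which counts as a hit.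

What remains is the position of the transition state on the path. For this question, the bond orders are of Wiberg's kind, in the IAO basis and the charges are IAO charges, at B3LYP-D3(BJ)/def2-SVP. The two bonds drawn as forming and breaking show a bond order of 0.44 for C8-C2 at the transition state and a bond order of 0.49 for S4-C3. Elsewhere in the ring the same structure shows a bond order of 1.32 for C7-S4 and a bond order of 1.43 for C3-C6. The remaining ring bonds show a bond order of 1.43 for C8-C7 and a bond order of 1.44 for C6-C2.

C8-C2 stands at 45% of its change in bond order, and S4-C3 stands at 50% of its change in bond order. S4-C3 and C8-C2 are about equally far along at the transition state. On average the two forming and breaking bonds stand at 47% of their change in bond order at the transition state, and the calculation assigns a synchronicity of 0.96 at the transition state. The path has a single stage. The blind forecast that the transition state would be central holds: this is a central transition state.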